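What can be read off the drawings before any energy is asked for? In `CC(=O)[C:7]#[N+:1][O-:8]` the carbon C7 carries an acetyl group on one side and is tied to N1 on the other, and N1 bears the oxygen O8 with its formal negative charge. In `c1cc([CH:3]=[CH2:2])cs1` the vinyl carbon C3 sits directly on a thiophene ring, while C2 is the unsubstituted methylene end. The product `CC(=O)[C:7]1=[N:1][O:8][CH2:2][C@@H:3]1c1ccsc1` tells what has to happen. C7-C3 forms and O8-C2 forms. The reacting atoms at the transition state make a ring of five atoms.

How high should the climb be? The forecaster reasoned that both new bonds would close in one transition state. It reasoned that the acetyl group on the dipole carbon should pull electron density away and make the dipole a better acceptor. The forecaster thought the vinylthiophene would be a conjugated partner with electrons to give, so that the frontier orbitals should suit each other. It expected some loss of conjugation between vinyl group and ring to work against this. For the reaction energy the forecaster argued that two sigma bonds would replace two pi bonds. It expected the lost conjugation of the alkene and the kept conjugation of the acetyl group to offset each other.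

A number means nothing until its convention is fixed: the level is ωB97M-V/def2-TZVP//B3LYP-D3(BJ)/def2-SVP in the gas phase and the energies are given in electronic energy, unless something else is named; a barrier is counted from the separated molecules. In that convention the saddle point stands for a 10.6 kcal/mol barrier in electronic energy above the separated molecules at ωB97M-V/def2-TZVP//B3LYP-D3(BJ)/def2-SVP in the gas phase. As to the height, the blind forecast of 10.0 kcal/mol for the barrier in electronic energy above the separated molecules at ωB97M-V/def2-TZVP//B3LYP-D3(BJ)/def2-SVP in the gas phase came out 0.6 kcal/mol too low, which counts as a hit. What lies on the product side? The calculation finds a reaction energy in electronic energy between the separate, relaxed molecules of the two sides at ωB97M-V/def2-TZVP//B3LYP-D3(BJ)/def2-SVP in the gas phase that comes to -51.7 kcal/mol. The blind forecast of -46.0 kcal/mol for the reaction energy in electronic energy between the separate, relaxed molecules of the two sides at ωB97M-V/def2-TZVP//B3LYP-D3(BJ)/def2-SVP in the gas phase came out 5.7 kcal/mol too high.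

Does the same saddle point keep its height when only the level is changed? Side by side, with the saddle point and the minima on both sides kept as optimised at B3LYP-D3(BJ)/def2-SVP, the barrier in electronic energy above the separated molecules in the gas phase comes to 6.4 kcal/mol at B3LYP-D3(BJ)/def2-SVP, 9.9 kcal/mol at M06-2X/6-31G(d), 6.7 kcal/mol at PBE0-D3(BJ)/def2-SVP, 10.1 kcal/mol at ωB97X-D/def2-SVP and 10.6 kcal/mol at ωB97M-V/def2-TZVP. Each level can then be held against the one that made the geometry. Set against B3LYP-D3(BJ)/def2-SVP, PBE0-D3(BJ)/def2-SVP//B3LYP-D3(BJ)/def2-SVP moves the barrier, counted from the separated molecules, by 0.3 kcal/mol, which counts as about the same, both in electronic energy in the gas phase. Set against B3LYP-D3(BJ)/def2-SVP, M06-2X/6-31G(d)//B3LYP-D3(BJ)/def2-SVP raises the barrier, counted from the separated molecules, by 3.5 kcal/mol, both in electronic energy in the gas phase. Set against B3LYP-D3(BJ)/def2-SVP, ωB97X-D/def2-SVP//B3LYP-D3(BJ)/def2-SVP raises the barrier, counted from the separated molecules, by 3.7 kcal/mol, both in electronic energy in the gas phase.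

What does a surrounding medium do to the climb? For toluene, going from the gas phase to a conductor-like polarizable continuum model of toluene at B3LYP-D3(BJ)/def2-SVP, in electronic energy, raises the barrier, counted from the separated molecules, by 1.1 kcal/mol. With the other model of the same solvent, going from the gas phase to the SMD (solvation model based on density) continuum model of toluene at B3LYP-D3(BJ)/def2-SVP, in electronic energy, raises the barrier, counted from the separated molecules, by 1.9 kcal/mol. For acetonitrile, going from the gas phase to a conductor-like polarizable continuum model of acetonitrile at B3LYP-D3(BJ)/def2-SVP, in electronic energy, raises the barrier, counted from the separated molecules, by 2.0 kcal/mol. Finally, going from the gas phase to the SMD (solvation model based on density) continuum model of acetonitrile at B3LYP-D3(BJ)/def2-SVP, in electronic energy, raises the barrier, counted from the separated molecules, by 2.2 kcal/mol.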